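`[CH:2]#[N+:6][NH-:5].C[C:1]([N+](=O)[O-])=[CH2:3]`

Five atoms make up the ring in which the bonds change: C1, C2, N6, N5 and C3, in that order around it. Three of them come from `C#[N+][NH-]`, labelled `[CH:2]#[N+:6][NH-:5]`. This molecule is a chain of one carbon and two nitrogens. C2 carries one hydrogen and is triply bonded to N6, N6 bears a formal positive charge, and N5, at the other end of the chain, carries one hydrogen and a formal negative charge. The chain has no substituent beyond these two hydrogens. The remaining two atoms come from the alkene `C=C(C)[N+](=O)[O-]`, labelled `C[C:1]([N+](=O)[O-])=[CH2:3]`. Its double bond joins C3, a methylene end with two hydrogens, to C1, which has no hydrogen and carries a methyl group and a nitro group.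

Each end of the chain bonds to one end of the alkene: C2-C1 forms between the carbon end and the substituted carbon, and N5-C3 forms between the nitrogen end and the methylene end. In the same step, C2-N6 drops to a double bond and C1-C3 drops to a single bond. The bonds within the methyl group and the nitro group are untouched as drawn.

The product, `C[C@]1([N+](=O)[O-])C=NNC1`, labelled `C[C@:1]1([N+](=O)[O-])[CH:2]=[N:6][NH:5][CH2:3]1`, is a five-membered ring with two adjacent nitrogens. The formal charges on N5 and N6 are gone from the drawing. C2 keeps its hydrogen and stands between C1 and N6. N5 keeps its hydrogen and stands between N6 and C3, which remains a methylene group. The methyl group and the nitro group both stay on C1, now a ring carbon with four different substituents, drawn as a single configuration.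

This reaction's class has a card, which rests on 33 reactions of our own computing; each is, as drawn, a 1,3-dipolar cycloaddition of a nitrile imine to an alkene, and has a path that joins its two ends; all of them are computed here along the path that bonds the substituted carbon of the alkene to the carbon end of the dipole, and pair a nitrile imine with a 1,1-disubstituted alkene, allene, a doubly activated cyclic alkene or a doubly activated open-chain alkene. A barrier counts from the separated molecules; all energies are electronic, at ωB97M-V/def2-TZVP//B3LYP-D3(BJ)/def2-SVP in the gas phase. On the card the middle eight tenths of the barriers run from 3.4 kcal/mol to 11.7 kcal/mol, around a median of 7.8 kcal/mol. As an estimate for a member left out, the median of the others has a mean absolute error of 3.2 kcal/mol; for 39% of the members it lies within two kcal/mol. Made without this reaction, the estimate is 8.0 kcal/mol. Calculated, the barrier is 4.7 kcal/mol. That lies inside the span of the card's middle eight tenths. The estimate came out 3.3 kcal/mol too high, a miss about as large as the card's mean error of 3.2 kcal/mol. At the saddle point, C2-C1 measures 2.29 Å to 2.45 Å in eight of ten of the card's reactions, 2.34 Å by the card's estimate and 2.37 Å in the calculation; N5-C3 measures 2.18 Å to 2.43 Å in eight of ten of the card's reactions, 2.36 Å by the card's estimate and 2.25 Å in the calculation. Judged by how far the bond changes have come, the transition state is early.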